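Question: which bonds are made and broken, and between which labelled atoms, in the step `CC/[N:9]=[C:1](\C)[N:3](c1ccoc1)[C:5](C)=O>>CC[N:9](/[C:1](C)=[N:3]/c1ccoc1)[C:5](C)=O`? Answer: C5-N9 has to form and C5-N3 has to break. As drawn, from left to right, this step is a 1,3-shift of an acyl group between the two nitrogens of an amidine. The reactant `CC/[N:9]=[C:1](\C)[N:3]([C:5](C)=O)c1ccoc1` has C1 as its amidine carbon, with a methyl group on it, a double bond to N9 and a single bond to N3. N9 bears an ethyl group. N3 has three single bonds: to C1, to the carbonyl carbon C5 of an acetyl group, and to a furan ring, a five-membered ring with one oxygen, joined through a ring carbon one atom removed from that oxygen. Neither nitrogen carries a hydrogen. In the product `CC[N:9]([C:5](C)=O)/[C:1](C)=[N:3]/c1ccoc1`, C5 with its methyl group and carbonyl oxygen stands on N9, which has three single bonds, to the ethyl group, C5 and C1. N3 has two neighbours, C1 and the furan ring. N3-C1 rises to a double bond and C1-N9 drops to a single bond. The barriers told here are electronic energies, all at B3LYP-D3(BJ)/def2-SVP; the geometries are those optimised in the gas phase, and a solvent model enters by single-point energies on them; the zero of every barrier is the reactant at its lowest located minimum. This step's barrier is 25.1 kcal/mol in the gas phase and 23.1 kcal/mol in a conductor-like polarizable continuum model of acetonitrile; that makes a shift of -2.0 kcal/mol. In the class as counted, 86 steps, the barrier shifts by a median of -2.1 kcal/mol, in eight of ten steps by -3.8 kcal/mol to -0.8 kcal/mol; this step belongs to those counted and lies within that span. With a further step of the class in view, take 2.1 kcal/mol off the value in the gas phase, and the result estimates that step's barrier in the conductor-like model of acetonitrile; that estimate has a margin of 1.7 kcal/mol (so far does the span reach from its median); the margin is as wide as the shift scatters in the class and says nothing of a model's accuracy; the margin of this class is larger than half of its median shift (1.7 kcal/mol against 2.1 kcal/mol): in eight of ten counted steps the barrier shifts the same way, by -3.8 kcal/mol at one end and -0.8 kcal/mol at the other. Worked through for this step, 25.1 kcal/mol less 2.1 kcal/mol equals 23.0 kcal/mol; the barrier computed in the conductor-like model of acetonitrile is 23.1 kcal/mol; the two lie 0.1 kcal/mol apart, inside the margin; with nothing taken off the gap would be 2.0 kcal/mol.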